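I start where the forecaster started. The forecaster pictured a single ring closure between a four-carbon chain and an alkene. I set the structures down before I go on: partner A is `[CH2:3]=[CH:2][C:4](=[CH2:5])F`, which bears C2, C3, C4 and C5, and partner B is `[CH2:1]=[CH:8]C(=O)NC`, which bears C1 and C8. In partner A the chain runs C5, C4, C2, C3, and the fluorine stands on C4. In partner B the amide group stands on C8, and C1 is a plain methylene end. I read the bond changes off the drawing. C3-C1 forms. C5-C8 forms. C2-C4 rises to a double bond. C3-C2 drops to a single bond, C4-C5 drops to a single bond, and C1-C8 drops to a single bond. The product is `CNC(=O)[C@H]1CCC=C(F)C1`, a six-membered ring with fluorine and amide on it.

Now the forecaster's reasoning on the height of the climb. The forecaster reasoned that the amide group would pull electron density out of the alkene and bring its empty orbital down. It thought that the fluorine would perturb the chain only mildly. The forecaster judged that joining the terminus next to the fluorinated carbon to the amide-bearing carbon should be the poorer of the two possible pairings. It reasoned that the exo shape and the s-cis arrangement would give no help either. The climb was therefore expected to come out above that of the best channel for this pair.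

Then the geometry. The forecaster argued that the empty orbital should have its larger coefficient on the unsubstituted end of the alkene, so the contact there was expected to be the tighter one. The contact at the amide-bearing carbon was expected to stay long. The forecaster pictured both contacts as still longer than a finished single bond. It concluded that the saddle point should lie early on the path.

I turn to the calculation, and I take the geometry before any energy. The reacting atoms form a ring of six at the saddle point, which is exo, with the amide carbonyl group s-cis to the reacting double bond beside it. The optimised structure has a C3-C1 distance of 2.10 Å at the transition state. On this contact, the forecast of 2.10 Å for C3-C1 was exactly right, which counts as a hit. At the other end of the ring I find a C5-C8 distance of 2.42 Å. The forecast of 2.45 Å for C5-C8 was 0.03 Å too long, which counts as a hit. For scale I note what these contacts become: a C3-C1 distance of 1.53 Å at the product end of the path and a C5-C8 distance of 1.54 Å.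

Lengths alone do not tell me how much bonding is there. I need one definition: by bond order is meant the Wiberg bond order in the IAO basis, by charge the IAO charge, at B3LYP-D3(BJ)/def2-SVP. With that in hand, C3-C1 has covered 43% of the way to its product bond order at the transition state, and C5-C8 has covered 29% of the way to its product bond order. Averaged, the two forming bonds have made 36% of their change in bond order on average. As to where the saddle point lies, the blind forecast that the transition state would be early holds: this is an early transition state. I also check the course of the path: along the path the bonds change in one stage.

Now the energies. One convention covers them: energies are given in electronic energy at ωB97M-V/def2-TZVP//B3LYP-D3(BJ)/def2-SVP in the gas phase, unless something else is named, and a barrier is counted from the separated molecules. I look at the cost of bending each molecule. The electronic distortion energy of partner A at B3LYP-D3(BJ)/def2-SVP in the gas phase, 19.3 kcal/mol, is larger than that of partner B, 9.5 kcal/mol. Against that stands an electronic interaction energy of -16.9 kcal/mol between the two distorted partners at the transition state at B3LYP-D3(BJ)/def2-SVP in the gas phase. The ledger closes: the 19.3 kcal/mol of electronic energy to distort partner A, the 9.5 kcal/mol of electronic energy to distort partner B and the electronic interaction energy of -16.9 kcal/mol between them add up to the barrier of 11.9 kcal/mol in electronic energy above the separated molecules at B3LYP-D3(BJ)/def2-SVP in the gas phase. The product side comes next, with a -47.3 kcal/mol reaction energy in electronic energy between the separate, relaxed molecules of the two sides at ωB97M-V/def2-TZVP//B3LYP-D3(BJ)/def2-SVP in the gas phase. The number I was after is the climb itself, and the calculation returns an 18.4 kcal/mol barrier in electronic energy above the separated molecules at ωB97M-V/def2-TZVP//B3LYP-D3(BJ)/def2-SVP in the gas phase. Regarding that height, the blind forecast of 21.5 kcal/mol for the barrier in electronic energy above the separated molecules at ωB97M-V/def2-TZVP//B3LYP-D3(BJ)/def2-SVP in the gas phase was 3.1 kcal/mol too high.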